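In the reactant `C=[C:9](C)[CH2:4][NH:8]/[N:1]=[N:5]/C` the methylene carbon C4 stands between two groups. On one side it is bonded to C9, an alkene carbon that also carries a methyl group and a terminal methylene. On the other side it is bonded to N8, the nitrogen that bears a hydrogen and opens a chain of three nitrogens, N8, N1 and N5. The far nitrogen N5 carries a methyl group and is drawn with a double bond to N1.

What has to happen can be seen by setting the product `C=[C:9](C)[N:5](C)/[N:1]=[NH+:8]\[CH2-:4]` beside it. C9-N5 forms and C4-C9 breaks. The alkene carbon thus moves from one end of the chain C4, N8, N1, N5 to the other. C4 stays on N8 and is drawn with a negative formal charge, while N8 is drawn with a positive one.

How would the two bond changes be spaced? The forecaster reasoned that neither fragment could exist on its own without extra cost. It therefore expected the new bond to be built as the old one is released, the two changing together along the path. On the same grounds the path should run in one stage, through one transition state and with no intermediate.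

Where would the transition state lie, and how high? The forecaster judged that nothing in the product would steady the negative charge on carbon (a mistake, since that charge sits beside the positive N8 and spreads onto N1), and concluded that the product should lie above the reactant in energy. The transition state was expected to be late and like the product. The forecaster argued that the carbon-carbon bond would be given up with weak return from the new carbon-nitrogen bond, and that separating the charges would cost further energy.

Two conventions come before any number. In what follows, energies are given in electronic energy at B3LYP-D3(BJ)/def2-SVP in the gas phase, unless something else is named, and a barrier is counted from the minimum at the reactant end of the path. Also, by bond order is meant the Wiberg bond order in the IAO basis.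

The place to look is the top of the path, where C9 stands between its old partner and its new one: at 44% of the stretch of the path in which the bonds change the electronic energy at B3LYP-D3(BJ)/def2-SVP in the gas phase is 56.5 kcal/mol above the minimum at the reactant end of the path, with C9-N5 at 1.59 Å (bond order 0.80), C4-C9 at 2.00 Å (0.48).

The height of that point is the barrier of the step, and the calculation gives a 56.5 kcal/mol barrier in electronic energy above the minimum at the reactant end of the path at B3LYP-D3(BJ)/def2-SVP in the gas phase. On the same geometries a second functional yields a 62.8 kcal/mol barrier in electronic energy above the minimum at the reactant end of the path at ωB97M-V/def2-TZVP//B3LYP-D3(BJ)/def2-SVP in the gas phase. Against the path's own value, the blind forecast of 62.0 kcal/mol for the barrier in electronic energy above the minimum at the reactant end of the path at B3LYP-D3(BJ)/def2-SVP in the gas phase was 5.5 kcal/mol too high.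

Beyond the top the question is what remains between C9 and the methylene carbon, and here at 75% of the stretch of the path in which the bonds change the electronic energy at B3LYP-D3(BJ)/def2-SVP in the gas phase is 38.6 kcal/mol above the minimum at the reactant end of the path, with C9-N5 at 1.46 Å (bond order 0.98), C4-C9 at 2.64 Å (0.03).

Now the position of the saddle point. The blind forecast that the transition state would be late holds: judged by how far the bond changes have come, the transition state is late.

As to the form of the profile, the forecast that the path would run in one stage holds: the path has a single stage.

The forecast that the two bonds would change together along the path is one that the numbers lean against: at the top of the path they put the forming of C9-N5 ahead of the breaking of C4-C9, though not by enough on every measure for a firm call.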